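Let us begin with what the forecaster could see and what it could not. It had the drawing, the bonds that change, the level and the medium, and it had no number from the calculation. We put the step on the board as drawn: `C[C:6]1(C)[S:1][CH:7]=[CH:8][CH:9]=[C:2]1C(=O)C(F)(F)F>>C[C:6](C)=[C:2](C(=O)C(F)(F)F)/[CH:9]=[CH:8]\[CH:7]=[S:1]`.

As drawn, from left to right, this step is a six-electron ring opening of a 2H-thiopyran, in which the bond from sulfur to the saturated ring carbon breaks, to an open-chain thiocarbonyl compound with a cis middle double bond.

Let us read the drawing slowly. The ring has six atoms, with S1 joined to C6 and C7, and C6 carries two methyl groups. C2 carries the trifluoroacetyl group. S1-C6 breaks. S1-C7, C6-C2 and C9-C8 each rise to a double bond, while C2-C9 and C8-C7 each drop to a single bond.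

From these structures alone, the forecaster reasoned that the two methyl groups would be the main help. It argued that a bond to a tertiary carbon should break more easily than a bond to a secondary one. The forecaster expected the trifluoroacetyl group on C2 to lower the barrier somewhat. It thought the new thiocarbonyl end would be a poor exchange for the closed ring, so the open form should lie above the closed form. The forecaster concluded that an endothermic opening would shift the transition state toward the product side, with the bond from sulfur to carbon already stretched a long way. It reasoned that the loss of cyclic conjugation and the cost of forming a thiocarbonyl would keep the climb from being easy, but it was mistaken about the first: the saturated C6 leaves the ring with no cyclic conjugation to lose. The forecaster expected a late transition state, and it guessed a figure for the barrier and a figure for S1-C6 at that point.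

Now we turn to the calculation. The setting, unless another is named: electronic energy, M06-2X/def2-TZVP//B3LYP-D3(BJ)/def2-SVP, the gas phase, with a barrier measured from the reactant at its lowest located minimum.

We start with the two ends of the path, where the calculation gives a reaction energy that comes to 21.6 kcal/mol in electronic energy between the reactant and the product, each at its lowest located minimum at M06-2X/def2-TZVP//B3LYP-D3(BJ)/def2-SVP in the gas phase.

Next we ask how high the saddle point stands. The computed profile has a barrier that comes to 28.7 kcal/mol in electronic energy above the reactant at its lowest located minimum at M06-2X/def2-TZVP//B3LYP-D3(BJ)/def2-SVP in the gas phase. The blind forecast of 31.0 kcal/mol for the barrier in electronic energy above the reactant at its lowest located minimum at M06-2X/def2-TZVP//B3LYP-D3(BJ)/def2-SVP in the gas phase came out 2.3 kcal/mol too high.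

Now we look at the bond that breaks. The optimised structures have an S1-C6 distance of 1.88 Å at the reactant end of the path and an S1-C6 distance of 2.81 Å at the transition state. As to the stretch of this bond, the forecast of 2.35 Å for S1-C6 came out 0.46 Å too short.

To go round the whole ring we need one more convention. Charges are IAO charges and bond orders are Wiberg bond orders in the IAO basis, at B3LYP-D3(BJ)/def2-SVP.

At the saddle point we read S1-C6 with a bond order of 0.17 at the transition state, S1-C7 with a bond order of 1.69 and C6-C2 with a bond order of 1.45. Round the carbon part of the ring we find C9-C8 with a bond order of 1.60, C8-C7 with a bond order of 1.26 and C2-C9 with a bond order of 1.17.

We can also put charges on the two atoms of the breaking bond. At the sulfur end the calculation has S1 with a charge of 0.21 e at the reactant end of the path and S1 with a charge of -0.04 e at the transition state. At the carbon end we read C6 with a charge of 0.00 e at the reactant end of the path and C6 with a charge of 0.17 e at the transition state.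

How far along is the breaking bond? S1-C6 has made 84% of its change in bond order.

Now the position of the saddle point on the path: the blind forecast that the transition state would be late holds: the saddle point is late.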